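`O=c1o[cH:3][cH:8][cH:5][c:1]1C(F)(F)F.c1coc([C:9]#[CH:7])c1`

What sits on the reacting atoms, as drawn? In `O=c1o[cH:3][cH:8][cH:5][c:1]1C(F)(F)F`, C1 carries the trifluoromethyl group and is bonded to the carbonyl carbon of the ring, while C3 is bonded to the ring oxygen. The alkyne offers C9 and C7, and C7 carries only hydrogen. The 2-furyl member is drawn as `O=c1o[cH:3][cH:8][cH:5][c:1]1C(F)(F)F.c1coc([C:9]#[CH:7])c1>>O=C1O[C@H:3]2[CH:8]=[CH:5][C@:1]1(C(F)(F)F)[C:9](c1ccco1)=[CH:7]2`. Two bonds form, C1-C9 and C3-C7, and C5-C8 rises to a double bond, while C7-C9 drops from a triple to a double bond, and C1-C5 and C3-C8 drop to single bonds. The change is one group: the 2-furyl member has the alkyne `[CH:7]#[C:9]c1ccco1`, and the trifluoromethyl member has `[CH:7]#[C:9]C(F)(F)F`. The varied group stands directly on C9, an atom that gains a bond.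

What might one anticipate from that alone? In the forecaster's view, the ring carbonyl and the trifluoromethyl group on C1 would pull electrons out of the ring. It reasoned that the ring should then want a partner able to push electrons toward it. The forecaster expected the 2-furyl group on C9 to do just that and to take up the charge of the forming bonds. The forecaster expected the trifluoromethyl alkyne to be short of electrons as well and to pair badly with the ring. It thought that the two trifluoromethyl groups would repel each other as C1-C9 forms. The forecaster concluded that the 2-furyl member would have the lower barrier, and it judged how wide the gap would be.

Unless something else is named, an energy here is an electronic energy at ωB97M-V/def2-TZVP on geometries from B3LYP-D3(BJ)/def2-SVP in the gas phase, and a barrier is counted from the separated molecules. On the direction of the effect, the blind forecast that the 2-furyl member would have the lower barrier holds: the barrier in electronic energy above the separated molecules at ωB97M-V/def2-TZVP//B3LYP-D3(BJ)/def2-SVP in the gas phase for the 2-furyl member, 22.8 kcal/mol, is lower than that for the trifluoromethyl member, 24.4 kcal/mol. The blind forecast of 5.0 kcal/mol for the gap by which the 2-furyl member would lie below the other, both barriers taken in electronic energy above the separated molecules at ωB97M-V/def2-TZVP//B3LYP-D3(BJ)/def2-SVP in the gas phase, came out 3.4 kcal/mol too large. Stated from one member to the other, the barrier in electronic energy above the separated molecules at ωB97M-V/def2-TZVP//B3LYP-D3(BJ)/def2-SVP in the gas phase of the 2-furyl member lies 1.6 kcal/mol below that of the trifluoromethyl member. How does the comparison look with the method that supplied the geometries? The barrier in electronic energy above the separated molecules at B3LYP-D3(BJ)/def2-SVP in the gas phase for the trifluoromethyl member, 19.2 kcal/mol, is higher than that for the 2-furyl member, 12.9 kcal/mol.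

What has to be known next is the shape of each transition state. The changed group stands on C9. The next bond to ask about is C1-C9. C1-C9 at the transition state of the trifluoromethyl member, 2.42 Å, is shorter than that bond at the transition state of the 2-furyl member, 3.16 Å. And at the other end of the alkyne, where C7 meets C3? C3-C7 at the transition state of the trifluoromethyl member, 2.11 Å, is longer than that bond at the transition state of the 2-furyl member, 1.88 Å.

Distances alone leave open how much bonding each one carries. Bond orders are Wiberg bond orders in the IAO basis, at B3LYP-D3(BJ)/def2-SVP. The mean share of their change in bond order that the two forming bonds have made at the transition state of the trifluoromethyl member, 33%, and that at the transition state of the 2-furyl member, 31%, are about the same. Within the 2-furyl member, C3-C7 is further along than C1-C9 at the transition state of the 2-furyl member. How evenly do the two bonds change? The synchronicity at the transition state of the 2-furyl member, 0.31, is smaller than that at the transition state of the trifluoromethyl member, 0.84. Where on the path does each transition state stand? The transition state is early in both members. And where does the step end? The reaction energy in electronic energy between the separate, relaxed molecules of the two sides at ωB97M-V/def2-TZVP//B3LYP-D3(BJ)/def2-SVP in the gas phase for the 2-furyl member, -37.7 kcal/mol, is higher than that for the trifluoromethyl member, -40.9 kcal/mol.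

Does the barrier go with the C1-C9 distance at the transition state?

In this pair the lower barrier in electronic energy above the separated molecules at ωB97M-V/def2-TZVP//B3LYP-D3(BJ)/def2-SVP in the gas phase goes with the longer C1-C9 distance at the transition state.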